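A: Start from the drawing, `CC(C)[C@@H:7]([CH:4]=[CH2:1])[O:6][C:8]#[N:9]`. C7 is a stereocentre that carries four things: a hydrogen, an isopropyl group, the vinyl group made of C4 and C1, and the oxygen O6. O6 in turn holds the cyano carbon C8, which is triply bonded to N9.

B: And the product?

A: `CC(C)/[CH:7]=[CH:4]\[CH2:1][N:9]=[C:8]=[O:6]`. The bond O6-C7 breaks and the bond N9-C1 forms. In the drawing C4-C1 drops to a single bond and C7-C4 rises to a double bond. On the other arm N9-C8 drops to a double bond and C8-O6 rises to a double bond. The reacting atoms C1, C4, C7, O6, C8 and N9 form a ring of six atoms at the transition state.

B: What would one say from the structures alone?

A: A forecaster who saw no number reasoned that the product arrangement should be much the more stable one. It reasoned that the transition state should therefore come early. It expected positive character at C7 to be supported by the isopropyl group and by the neighbouring alkene, so that the cleavage at oxygen would run ahead of the closure at nitrogen. It thought the two fragments would stay joined throughout, so that a single stage should suffice. For the height, the forecaster argued that the heteroatom ends should make the reorganisation cheaper than in an all-carbon case.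

B: Then follow the path. Conventions, please.

A: Two of them. For what follows, energies are given in electronic energy at B3LYP-D3(BJ)/def2-SVP in the gas phase, unless something else is named, and a barrier is counted from the minimum at the reactant end of the path. Also, the charges are IAO charges and the bond orders are of Wiberg's kind, in the IAO basis.

B: Where do the atoms stand at the reactant end of the stretch?

A: Look at the gap between nitrogen and the terminal carbon, and at the bond to oxygen: at 1% of the stretch of the path in which the bonds change the electronic energy at B3LYP-D3(BJ)/def2-SVP in the gas phase is 5.4 kcal/mol above the minimum at the reactant end of the path, with N9-C1 at 2.81 Å (bond order 0.02), O6-C7 at 1.58 Å (0.74).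

B: Where is the top?

A: The transition state comes at 36% of the stretch of the path in which the bonds change. The position: the blind forecast that the transition state would be early holds: judged by how far the bond changes have come, the transition state is early.

B: How high is it?

A: The path's own level yields a 13.3 kcal/mol barrier in electronic energy above the minimum at the reactant end of the path at B3LYP-D3(BJ)/def2-SVP in the gas phase. A single-point energy on the same geometry gives an 18.3 kcal/mol barrier in electronic energy above the minimum at the reactant end of the path at ωB97M-V/def2-TZVP//B3LYP-D3(BJ)/def2-SVP in the gas phase.

B: And against the number named in advance?

A: The blind forecast of 22.0 kcal/mol for the barrier in electronic energy above the minimum at the reactant end of the path at B3LYP-D3(BJ)/def2-SVP in the gas phase lies 8.7 kcal/mol over the calculated value.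

B: Past the top, which pair of atoms should I watch?

A: The same two contacts, on the product side of the summit: at 52% of the stretch of the path in which the bonds change the electronic energy at B3LYP-D3(BJ)/def2-SVP in the gas phase is 11.3 kcal/mol above the minimum at the reactant end of the path, with N9-C1 at 2.23 Å (bond order 0.32), O6-C7 at 2.27 Å (0.17).

B: How do the two bonds share out the stretch?

A: O6-C7 reaches half of its change at 27% of the stretch of the path in which the bonds change, and N9-C1 reaches half of its change at 65% of that stretch. As for the sequence, the blind forecast that O6-C7 would change before N9-C1 along the path holds: along the path N9-C1 lags behind O6-C7.

B: Is there any resting place between the two ends?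

A: On the profile as a whole, the forecast that the path would run in one stage holds: the path runs in one stage.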